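Exam question: which bonds are made and which are broken, and between which labelled atoms, when the reactant on the left of `CC(C)(C)O[C:3]1=[CH:8][C:6](=O)[CH2:2]1>>CC(C)(C)O[C:3]([CH:8]=[C:6]=O)=[CH2:2]` becomes the open-chain product on the right?

The bond to break is C6-C2, the ring bond between the carbonyl carbon and the methylene carbon. As drawn, from left to right, this step is an electrocyclic ring opening of a cyclobutenone to a vinylketene.

The reactant holds one four-membered ring, made of carbon atoms alone, with one double bond and one ketone carbonyl carbon among its members. C3 carries the tert-butoxy group through its ether oxygen and is doubly bonded to C8, which bears one hydrogen. C8 is joined to the carbonyl carbon C6, and C2, a methylene carbon, is bonded to C3.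

The product is an open chain with no ring. No new bond joins two atoms that stand apart in the reactant. C6-C8 rises to a double bond, C3-C2 rises to a double bond, and C8-C3 drops to a single bond. C6 now carries two double bonds, one to C8 and one to its oxygen, and these three atoms make up the ketene unit. The vinyl part consists of C3 and its methylene end C2, attached to the ketene unit through C8-C3.

A reaction energy is the difference between the reactant and the product, each at its lowest located minimum; the geometries come from B3LYP-D3(BJ)/def2-SVP and stay the same at both levels; all energies are electronic energies in the gas phase. This step's reaction energy is 3.9 kcal/mol at M06-2X/def2-TZVP and 5.9 kcal/mol at ωB97M-V/def2-TZVP, a shift of +2.0 kcal/mol. Over 919 counted steps of this class, the median shift is +2.5 kcal/mol, with eight of ten between +2.0 kcal/mol and +3.1 kcal/mol; this step, one of those counted, lies at the lower end of that span. On a further step of the class, the reaction energy at ωB97M-V/def2-TZVP is estimated as the one at M06-2X/def2-TZVP plus 2.5 kcal/mol; 0.6 kcal/mol is the margin (how far that span reaches from its median); what the margin covers is the shift's spread among the counted steps, not the error of either level. On this step: 3.9 kcal/mol plus 2.5 kcal/mol gives 6.4 kcal/mol, where ωB97M-V/def2-TZVP gives 5.9 kcal/mol, 0.5 kcal/mol away, inside the margin.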